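Student: Which bonds change in `COC(=O)C[NH2+:6][BH3-:8].C[N:9]=[CH2:5]>>COC(=O)C[NH:6][BH2:8].C[NH:9][CH3:5]`, and what does the barrier of this step come to?

Tutor: Two bonds have to be made, H6-N9 and H8-C5, and two have to be broken, H6-N6 and B8-H8. The step drawn here, read from left to right, is a transfer of two hydrogens from an amine borane to an imine. Let us take the two molecules in turn. The amine borane `[BH3-:8][NH2+:6]CC(=O)OC` carries a formal positive charge on N6 and a formal negative charge on B8. N6 bears H6, a second hydrogen, B8 and a methylene group that leads on to the methyl ester. B8 bears H8 and two further hydrogens. The imine `[CH2:5]=[N:9]C` has a double bond between C5 and N9, with a methyl group on N9 and two hydrogens on C5. H6 passes from nitrogen to nitrogen, and H8 passes from boron to carbon. C5-N9 drops to a single bond. In the products N9 bears the former H6 and C5 bears the former H8, which gives the amine `CNC`, while `[BH2:8][NH:6]CC(=O)OC` has neutral N6 and B8, with one hydrogen on N6 and two on B8.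

Barriers from the separated molecules, in electronic energy, in the gas phase, on geometries optimised at B3LYP-D3(BJ)/def2-SVP. 5.2 kcal/mol at B3LYP-D3(BJ)/def2-SVP, 13.5 kcal/mol at ωB97M-V/def2-TZVP: this step's barrier moves by +8.3 kcal/mol between the two. The moves of 122 steps computed alike in its class have the median +7.8 kcal/mol; eight of ten are found in the span from +6.9 kcal/mol to +8.8 kcal/mol: this step lies inside that span. For a next step of this class computed alike, add the class's median to its barrier at B3LYP-D3(BJ)/def2-SVP and allow 1.0 kcal/mol either way for the barrier at ωB97M-V/def2-TZVP: the sum lay that near in eight of ten or more of the steps counted. The bare distance between this step's two barriers is 8.3 kcal/mol; after the median is added the sum, 13.0 kcal/mol, stands 0.5 kcal/mol away, within the allowance. This step belongs to the 122 steps counted.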